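Faced with `c1(cc2c(n[c:4]1[Cl:6])c(ccc2)C)[C@H]1NN=C(c2ccsc2)C1.c1cc[n-:2]c1>>N1=C(c2ccsc2)C[C@H](N1)c1cc2c(n[c:4]1-[n:2]1cccc1)c(ccc2)C.[Cl-:6]`, the forecaster reasoned that the ring nitrogen beside C4 would take up negative charge. The forecaster reasoned that this one nitrogen would be the only such acceptor on the ring. The change drawn is an attack of an anionic nucleophile at an aromatic carbon that carries a halogen. In the drawn structures, C4 bears Cl6 and is bonded to the ring nitrogen. C4-N2 forms and C4-Cl6 breaks. The formal negative charge stands on N2 in the pyrrolide and on Cl6 in the chloride of the products.

The forecaster judged the pyrrolide a fairly weak nucleophile, because attack at N2 would localize a charge spread over its ring. Chloride should be much the more stable anion in the gas phase, so the step should be clearly downhill and that should help the barrier somewhat. Two features were expected to work the other way. The pyrazoline ring next to C4 would hinder the approach of N2 and would have to twist away. Its nitrogen-hydrogen group could bind the pyrrolide strongly in the reactants, and that contact would be partly given up as N2 moves to C4. The forecaster concluded that these effects would fix the height of the barrier. The forecaster reasoned that C4 must accept substantial bonding from N2 before the chloride departs. The forecaster expected C4-N2 to be only modestly longer than a finished bond. C4-Cl6 should be clearly stretched, with the chloride only partly expelled.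

The source of energies and coordinates is a neural network potential named OrbMol v2. In the calculation, the scale is gas-phase free energy (298 K, 1 atm, Grimme's treatment of low modes), from the two partners' complex. Energetically, the step has a reaction energy that comes to -31.4 kcal/mol from start to end of the path, with the products still together as one complex. The saddle point gives the step a barrier that comes to 12.1 kcal/mol. The blind forecast of 17.0 kcal/mol for the barrier turned out 4.9 kcal/mol too high. The start is one located arrangement of the partners, in one conformer, which need not be the lowest.

Next comes the electronic picture of the saddle point. Charges and Wiberg bond orders were computed with GFN2-xTB. Between the two partners, the pyrrolide has given up electron density at the saddle point, and the substrate has taken up electron density at the transition state. The same structure carries a bond order of 0.37 for C4-N2 at the transition state beside a bond order of 0.87 for C4-Cl6.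

The distances complete the geometry. The product shows C4-N2 of length 1.42 Å at the product end of the path, and the optimised transition state shows C4-N2 measuring 2.02 Å at the saddle. The forecast of 1.92 Å for C4-N2 lay 0.10 Å too short. On the side of the leaving chloride, the reactants show C4-Cl6 measuring 1.76 Å at the start of the path, and the optimised transition state shows C4-Cl6 measuring 1.80 Å at the saddle. The guess of 2.05 Å for C4-Cl6 turned out 0.25 Å too long. The potential approximates ωB97M-V in def2-TZVPD. The energy of the saddle point was lowered by three tenths of a kcal/mol, a correction fitted to DFT on like steps.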